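Two bonds have to break in `CNC(=O)[C@:3]12C[C@H](C(N)=O)[C@H:1]([N:9]=[N:8]1)[N:5]=[N:6]2>>CNC(=O)[C:3]1=[N:8][N:9]=[CH:1][C@@H](C(N)=O)C1.[N:5]#[N:6]`: C3-N6 and N5-C1. No new pair of atoms becomes bonded. The reactant is bicyclic, with C3 and C1 as bridgeheads joined by three bridges of two atoms each: N6 with N5, N8 with N9, and a pair of carbons, namely a methylene on C3 and a ring carbon with the primary amide group on C1. C3 also bears the methylamide group. With both bonds broken, the bridge of N5 and N6 leaves as dinitrogen, and N6-N5 rises to a triple bond. In the remaining six-membered ring, C3-N8 rises to a double bond, C1-N9 rises to a double bond, and N9-N8 drops to a single bond.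

The step drawn here, read from left to right, is a retro-Diels-Alder loss of dinitrogen from the bridged adduct of an azine and an alkene or allene.

The saddle point and the minima on both sides were optimised at B3LYP-D3(BJ)/def2-SVP in the gas phase. Every other level here is a single point on those structures. How high does the saddle point stand above the reactant? How far does that number differ from level to level? And what is the energy of the whole step?

Unless something else is named, an energy here is an electronic energy at B3LYP-D3(BJ)/def2-SVP in the gas phase and a barrier is counted from the reactant at its lowest located minimum. For the level of the optimisation itself, the calculation finds a barrier that comes to 7.2 kcal/mol above the reactant at its lowest located minimum, in electronic energy at B3LYP-D3(BJ)/def2-SVP in the gas phase. The first single point keeps the basis set and leaves the dispersion term out. It yields a barrier that comes to 6.5 kcal/mol above the reactant at its lowest located minimum, in electronic energy at B3LYP/def2-SVP//B3LYP-D3(BJ)/def2-SVP in the gas phase. The second keeps the dispersion term and takes another basis set. This single point has a barrier that comes to 7.3 kcal/mol above the reactant at its lowest located minimum, in electronic energy at B3LYP-D3(BJ)/6-31G(d)//B3LYP-D3(BJ)/def2-SVP in the gas phase. The two remaining levels each bring a new functional and a new basis set. The first of this pair arrives at a barrier that comes to 8.8 kcal/mol above the reactant at its lowest located minimum, in electronic energy at M06-2X/def2-TZVP//B3LYP-D3(BJ)/def2-SVP in the gas phase. The second arrives at a barrier that comes to 10.3 kcal/mol above the reactant at its lowest located minimum, in electronic energy at ωB97X-D/def2-TZVP//B3LYP-D3(BJ)/def2-SVP in the gas phase.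

Now the whole step, from the bicyclic reactant to the six-membered ring and dinitrogen. The optimised structures carry a -37.2 kcal/mol reaction energy between the separate, relaxed molecules of the two sides, in electronic energy at B3LYP-D3(BJ)/def2-SVP in the gas phase. The single point with the dispersion term left out brings a -43.4 kcal/mol reaction energy between the separate, relaxed molecules of the two sides, in electronic energy at B3LYP/def2-SVP//B3LYP-D3(BJ)/def2-SVP in the gas phase. With the second basis set, the calculation arrives at a -35.4 kcal/mol reaction energy between the separate, relaxed molecules of the two sides, in electronic energy at B3LYP-D3(BJ)/6-31G(d)//B3LYP-D3(BJ)/def2-SVP in the gas phase. The next single point comes to a -42.9 kcal/mol reaction energy between the separate, relaxed molecules of the two sides, in electronic energy at M06-2X/def2-TZVP//B3LYP-D3(BJ)/def2-SVP in the gas phase. The last comes to a -41.0 kcal/mol reaction energy between the separate, relaxed molecules of the two sides, in electronic energy at ωB97X-D/def2-TZVP//B3LYP-D3(BJ)/def2-SVP in the gas phase.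

Each barrier can now be set beside the one from the level of the optimisation, in the same sequence. The dispersion term comes up for the first comparison: at B3LYP-D3(BJ)/def2-SVP, in electronic energy, the D3(BJ) dispersion term moves the barrier, counted from the reactant at its lowest located minimum, by 0.7 kcal/mol: the two values count as about the same. The basis set comes next: set against B3LYP-D3(BJ)/def2-SVP, B3LYP-D3(BJ)/6-31G(d)//B3LYP-D3(BJ)/def2-SVP moves the barrier, counted from the reactant at its lowest located minimum, by 0.1 kcal/mol: the two values count as about the same; both barriers are in electronic energy in the gas phase. Then the first of the two remaining levels: set against B3LYP-D3(BJ)/def2-SVP, M06-2X/def2-TZVP//B3LYP-D3(BJ)/def2-SVP raises the barrier, counted from the reactant at its lowest located minimum, by 1.6 kcal/mol; both barriers are in electronic energy in the gas phase. And for the last one, set against B3LYP-D3(BJ)/def2-SVP, ωB97X-D/def2-TZVP//B3LYP-D3(BJ)/def2-SVP raises the barrier, counted from the reactant at its lowest located minimum, by 3.1 kcal/mol; both barriers are in electronic energy in the gas phase.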